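In `[C-:3]#[O+:8].C/N=[C:9](/N)[N:2](C)O>>C/N=[C:9](/N)[C:3](=[O:8])[N:2](C)O`, the bonds to be made are C3-C9 and N2-C3, and the bond to be broken is N2-C9. This step is classed by the bonds that change in it: a carbon-carbon bond forms, a carbon-nitrogen bond forms, a carbon-nitrogen bond breaks and a carbon-oxygen triple bond becomes a double bond; the other members are steps that start from two molecules, taken from a public data set and computed anew, that share this pattern. Of a structure only the changing bonds, and which of them have an atom in common, decide on membership; 10 non-hydrogen atoms is the largest member's size.

One partner is carbon monoxide: its carbon C3 carries the formal negative charge, its oxygen O8 carries the formal positive charge, and a triple bond joins them. The other partner is a guanidine with no formal charges. Its central carbon C9 bears three nitrogens: a double bond runs to a nitrogen that carries a methyl group, a single bond runs to an amino group, and a single bond runs to N2. N2 itself carries a methyl group and a hydroxyl group. The two atoms C9 and N2 are bonded to each other in the guanidine, and C3 has to become bonded to both of them. At the saddle point, C3, C9 and N2 make up a three-membered ring, and O8 lies outside it. The product holds a carbonyl group between C9 and N2: C3 is now uncharged and bears O8, C9 and N2. This gives a hydroxamic acid unit on N2, while C9 is now an amidine carbon.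

Electronic energies in the gas phase, barriers from the separated molecules; both levels on geometries from B3LYP-D3(BJ)/def2-SVP. -4.4 kcal/mol: by so much this step's barrier moves from B3LYP/def2-SVP, 55.0 kcal/mol, to B3LYP-D3(BJ)/def2-SVP, 50.6 kcal/mol. The class's own record, 68 steps computed alike: a median move of -3.4 kcal/mol, eight of ten from -4.0 kcal/mol to -2.9 kcal/mol: this step lies under the lower end of that span. The rule to carry over to a next step of this class computed alike: barrier at B3LYP/def2-SVP plus the class's median gives the barrier at B3LYP-D3(BJ)/def2-SVP, within 0.6 kcal/mol for eight of ten or more of the steps counted. Left as it stands, this step's 55.0 kcal/mol at B3LYP/def2-SVP lies 4.4 kcal/mol from its barrier at B3LYP-D3(BJ)/def2-SVP; adding the median gives 51.6 kcal/mol and leaves 1.0 kcal/mol: outside the allowance. The 68 steps counted include this step. B3LYP-D3(BJ)/def2-SVP puts this step's barrier too low: on the same geometries ωB97M-V/def2-TZVP gives 62.1 kcal/mol.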